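`C[C@:3]12C[C@H](C(F)(F)F)[C@H:7]([N:1]=[N:9]1)[N:2]=[N:4]2`

Notes to self on this one, groups at the reacting atoms to begin with. C3 carries a methyl group and a methylene group, C7 carries one hydrogen, and the carbon next to C7 carries the trifluoromethyl group and one hydrogen. The whole step as drawn is `C[C@:3]12C[C@H](C(F)(F)F)[C@H:7]([N:1]=[N:9]1)[N:2]=[N:4]2>>C[C:3]1=[N:9][N:1]=[CH:7][C@@H](C(F)(F)F)C1.[N:2]#[N:4]`. The step drawn here, read from left to right, is a retro-Diels-Alder loss of dinitrogen from the bicyclic adduct of an azine and an alkene.

The reactant, `C[C@:3]12C[C@H](C(F)(F)F)[C@H:7]([N:1]=[N:9]1)[N:2]=[N:4]2`, is a bicyclic molecule with C3 and C7 as its two bridgeheads. Three bridges of two atoms each join them. One bridge is N9 and N1, with N9 on C3 and N1 on C7. The second is N4 and N2, with N4 on C3 and N2 on C7. The third is all carbon: the methylene group on C3 and the carbon with the trifluoromethyl group on C7. Any two bridges and the bridgeheads make a six-membered ring, so the drawing holds three such rings. Both nitrogen bridges are drawn with a nitrogen-nitrogen double bond, N1-N9 in one and N4-N2 in the other. None of the four nitrogens bears a hydrogen, and the drawing has no formal charges.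

The bridge that leaves is N4 and N2. C3-N4 breaks and N2-C7 breaks, and no bond forms between atoms that were unbonded in the reactant. N4-N2 rises to a triple bond, and this pair departs as dinitrogen, `N#N`. In the same step, C3-N9 rises to a double bond, C7-N1 rises to a double bond, and N1-N9 drops to a single bond. No bond at the carbon with the trifluoromethyl group changes. One molecule gives two, and no atom comes in from outside.

The other product is `C[C:3]1=[N:9][N:1]=[CH:7][C@@H](C(F)(F)F)C1`, a single six-membered ring. New in it are two carbon-nitrogen double bonds, linked through the nitrogen-nitrogen single bond, so C3 now bears its methyl group on a double-bonded carbon and C7 its hydrogen.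

Counted from the reactant at its lowest located minimum; in this class one molecule passes through the saddle point; all at B3LYP-D3(BJ)/def2-SVP, geometries and harmonic frequencies too, as an ideal gas at 298.15 K and 1 atm. A Gibbs free energy of activation adds to the electronic barrier the changes in zero-point energy, thermal enthalpy and, times minus the temperature, entropy. 9.3 kcal/mol in electronic energy, 7.0 kcal/mol in free energy: a correction of -2.3 kcal/mol. By itself the entropy term is -0.7 kcal/mol: on one molecule's way to the saddle point, translation and nearly all rotation stay as they were. Four in five of 214 counted reactions of the class show a correction from -2.4 kcal/mol to -1.9 kcal/mol, median -2.2 kcal/mol; here it lies inside that range. A margin of 0.3 kcal/mol around the electronic barrier less 2.2 kcal/mol took in at least four in five of these reactions: keep it for a further reaction. 9.3 kcal/mol less 2.2 kcal/mol leaves 7.1 kcal/mol; computed: 7.0 kcal/mol; the gap, 0.1 kcal/mol, lies inside the margin.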